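`C[C@@H:2]1[CH:8]=[C:9](C(F)(F)F)[CH2:1][C:7]1=[O:3]`

One position changes in this series, C9, and seven groups are tried on it: trifluoromethyl, bromo, 4-bromophenyl, chloro, tert-butyl, 4-nitrophenyl and methyl. Before any number can mean anything, the drawing has to be read. What stays the same from one member to the next? Take the trifluoromethyl member, `C[C@@H]1C=C(C(F)(F)F)CC1=O`: a five-membered carbon ring with a carbonyl group, one ring double bond and a methyl group on a ring carbon. The whole step, with its atoms labelled, is `C[C@@H:2]1[CH:8]=[C:9](C(F)(F)F)[CH2:1][C:7]1=[O:3]>>C/[CH:2]=[CH:8]/[C:9](C(F)(F)F)=[CH2:1].[C-:7]#[O+:3]`.

In every member C2-C7 and C1-C7 break, and C7 leaves with O3 as carbon monoxide. An open chain remains. C2-C8 rises to a double bond, C9-C1 rises to a double bond, C8-C9 drops to a single bond, and C7-O3 rises to a triple bond. The methyl group stays on C2 throughout.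

Where, then, does the varied group stand relative to all this? C9 holds neither of the two breaking bonds. It is joined to C1 and to C8, and it reaches C7 only through C1 on the short way round the ring. The group on C9 therefore sits next to the bonds that change order and one atom away from a bond that breaks.

As drawn, the seven fall into three sets. In the bromo and chloro members a halogen atom stands on C9, as in `C[C@@H]1C=C(Br)CC1=O`. In the trifluoromethyl, tert-butyl and methyl members a saturated carbon stands there. In the 4-bromophenyl and 4-nitrophenyl members it is a phenyl ring, with a bromine atom or a nitro group opposite the point of attachment, as in `C[C@H]1C=C(c2ccc([N+](=O)[O-])cc2)CC1=O`. Two things have to be found out: how high the barrier is for each group, and what else changes along with it.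

Energies need terms before they need values. What follows is electronic energy at ωB97M-V/def2-TZVP on geometries from B3LYP-D3(BJ)/def2-SVP in the gas phase wherever nothing else is named, with each barrier counted from the reactant at its lowest located minimum.

Does a carbon group on C9 stand apart from a halogen atom there? The barrier in electronic energy above the reactant at its lowest located minimum at ωB97M-V/def2-TZVP//B3LYP-D3(BJ)/def2-SVP in the gas phase for the trifluoromethyl member, 54.0 kcal/mol, and that for the bromo member, 54.2 kcal/mol, are about the same. And a phenyl ring set against a chlorine atom? The barrier in electronic energy above the reactant at its lowest located minimum at ωB97M-V/def2-TZVP//B3LYP-D3(BJ)/def2-SVP in the gas phase for the 4-bromophenyl member, 54.8 kcal/mol, and that for the chloro member, 54.3 kcal/mol, are about the same. What about a phenyl ring set against the tert-butyl group? The barrier in electronic energy above the reactant at its lowest located minimum at ωB97M-V/def2-TZVP//B3LYP-D3(BJ)/def2-SVP in the gas phase for the 4-nitrophenyl member, 54.5 kcal/mol, is lower than that for the tert-butyl member, 56.5 kcal/mol. One member remains, and the calculation assigns it a 55.6 kcal/mol barrier in electronic energy above the reactant at its lowest located minimum at ωB97M-V/def2-TZVP//B3LYP-D3(BJ)/def2-SVP in the gas phase for the methyl member. How wide is the whole spread? The computed answer is a range of 2.5 kcal/mol between the lowest and the highest value of the barrier in electronic energy above the reactant at its lowest located minimum at ωB97M-V/def2-TZVP//B3LYP-D3(BJ)/def2-SVP in the gas phase in the series. Beside it stands a range of 2.0 kcal/mol between the lowest and the highest value of the barrier in electronic energy above the reactant at its lowest located minimum at B3LYP-D3(BJ)/def2-SVP in the gas phase in the series.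

A barrier is one number for a whole event, so the saddle point itself needs inspecting. The two bonds that break need a measure. By bond order is meant the Wiberg bond order in the IAO basis, at B3LYP-D3(BJ)/def2-SVP.

Where on the path does the saddle point stand? The transition state is central in all seven members. What do the two breaking bonds do one by one? C2-C7 stands at 62% of its change in bond order at the transition state of the trifluoromethyl member, and C1-C7 stands at 56% of its change in bond order. The nitro-bearing ring gets the same question: C2-C7 stands at 63% of its change in bond order at the transition state of the 4-nitrophenyl member, and C1-C7 stands at 54% of its change in bond order. For four members the calculation gives a direct statement. At the transition state of the tert-butyl member, C2-C7 and C1-C7 are about equally far along, and at the transition state of the methyl member, C2-C7 and C1-C7 are about equally far along. At the transition state of the chloro member, C2-C7 and C1-C7 are about equally far along, and at the transition state of the bromo member, C2-C7 and C1-C7 are about equally far along.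

Bond lengths offer a second view of the saddle point, and a sceptic asks for both. C1-C7 at the transition state of the 4-nitrophenyl member, 2.05 Å, is shorter than C2-C7, 2.20 Å. C2-C7 at the transition state of the 4-bromophenyl member, 2.19 Å, is longer than C1-C7, 2.05 Å. Set side by side, in rising order of the length of C1-C7 at the transition state: the 4-bromophenyl member, 2.05 Å, and the 4-nitrophenyl member, 2.05 Å, about the same; the tert-butyl member, 2.09 Å, and the trifluoromethyl member, 2.09 Å, and the bromo member, 2.10 Å, and the chloro member, 2.10 Å, and the methyl member, 2.10 Å, about the same.

One quantity is still open: the energy gap between the ring on one side and the open chain with carbon monoxide on the other. What are its values across the seven groups? In rising order of the reaction energy in electronic energy between the separate, relaxed molecules of the two sides at ωB97M-V/def2-TZVP//B3LYP-D3(BJ)/def2-SVP in the gas phase: the chloro member, 22.4 kcal/mol, and the bromo member, 22.6 kcal/mol, about the same; the methyl member, 23.7 kcal/mol, and the trifluoromethyl member, 24.2 kcal/mol, and the 4-nitrophenyl member, 24.4 kcal/mol, and the 4-bromophenyl member, 24.7 kcal/mol, about the same; the tert-butyl member, 27.2 kcal/mol. Does the reaction energy go along with the barrier here?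

Among the seven members, in every pair that differs in both, the lower barrier in electronic energy above the reactant at its lowest located minimum at ωB97M-V/def2-TZVP//B3LYP-D3(BJ)/def2-SVP in the gas phase goes with the lower reaction energy between the separate, relaxed molecules of the two sides; in two further pairs the barrier differs though the reaction energy does not.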